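`C[C:9]#[N+:8][CH-:5]/[CH:2]=[C:10](/c1ccoc1)[CH3:6]`

The bonds to be made and broken, H6-C9 and H6-C6, belong to the reaction `C[C:9]#[N+:8][CH-:5]/[CH:2]=[C:10](/c1ccoc1)[CH3:6]>>C/[CH:9]=[N:8]/[CH:5]=[CH:2]\[C:10](c1ccoc1)=[CH2:6]`. H6-C9 forms and H6-C6 breaks. The step drawn here, read from left to right, is a [1,6] shift of hydrogen from a methyl group, cis to the dipole on the far carbon of the vinyl group, to the nitrile carbon of a C-vinyl nitrile ylide, giving a 2-azatriene.

Read the left-hand structure along its chain. C9 carries a methyl group and stands beside the positively charged N8. N8 is joined to C5, which bears the formal negative charge. C5 is joined to C2, C2 is double-bonded to C10, and C10 carries the furan ring and the methyl carbon C6, which holds H6. The atoms C6, C10, C2, C5, N8 and C9 make a chain of six atoms, with H6 on one end in the reactant and on the other end in the product. In the right-hand structure, C6-C10 rises to a double bond, C10-C2 drops to a single bond, C2-C5 rises to a double bond and N8-C9 drops from a triple to a double bond. The furan ring on C10 is drawn alike on both sides.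

The saddle point between these two structures and the minima on both sides of it were optimised at B3LYP-D3(BJ)/def2-SVP. Every other level named below is a single point on those structures. How high is the saddle point at the level of the geometry? What do the other levels give for it? How far does each of them differ from the level of the geometry? And what energy separates the two ends of the path?

What follows is electronic energy at B3LYP-D3(BJ)/def2-SVP in the gas phase, with each barrier counted from the minimum at the reactant end of the path, wherever nothing else is named. Carrying H6 from C6 to C9 costs an 11.4 kcal/mol barrier at B3LYP-D3(BJ)/def2-SVP in the gas phase, in electronic energy, above the minimum at the reactant end of the path. The calculation assigns the same saddle point a 14.1 kcal/mol barrier at M06-2X/def2-TZVP//B3LYP-D3(BJ)/def2-SVP in the gas phase, in electronic energy, above the minimum at the reactant end of the path. Next comes a 12.9 kcal/mol barrier at ωB97M-V/def2-TZVP//B3LYP-D3(BJ)/def2-SVP in the gas phase, in electronic energy, above the minimum at the reactant end of the path. The third single point yields an 11.5 kcal/mol barrier at ωB97X-D/def2-SVP//B3LYP-D3(BJ)/def2-SVP in the gas phase, in electronic energy, above the minimum at the reactant end of the path.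

Now the two ends of the path. The optimised minima stand at a reaction energy of -15.2 kcal/mol at B3LYP-D3(BJ)/def2-SVP in the gas phase, in electronic energy, between the minima at the two ends of the path. The single points on them begin with a reaction energy of -20.1 kcal/mol at M06-2X/def2-TZVP//B3LYP-D3(BJ)/def2-SVP in the gas phase, in electronic energy, between the minima at the two ends of the path. Next comes a reaction energy of -23.0 kcal/mol at ωB97M-V/def2-TZVP//B3LYP-D3(BJ)/def2-SVP in the gas phase, in electronic energy, between the minima at the two ends of the path. The third gives a reaction energy of -19.1 kcal/mol at ωB97X-D/def2-SVP//B3LYP-D3(BJ)/def2-SVP in the gas phase, in electronic energy, between the minima at the two ends of the path.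

What separates each single-point barrier from the barrier at the level of the geometry? Taking the levels in the same order, from B3LYP-D3(BJ)/def2-SVP to M06-2X/def2-TZVP//B3LYP-D3(BJ)/def2-SVP the barrier, counted from the minimum at the reactant end of the path, rises by 2.7 kcal/mol; both barriers are in electronic energy in the gas phase. Then, from B3LYP-D3(BJ)/def2-SVP to ωB97M-V/def2-TZVP//B3LYP-D3(BJ)/def2-SVP the barrier, counted from the minimum at the reactant end of the path, rises by 1.5 kcal/mol; both barriers are in electronic energy in the gas phase. And for the third level, from B3LYP-D3(BJ)/def2-SVP to ωB97X-D/def2-SVP//B3LYP-D3(BJ)/def2-SVP the barrier, counted from the minimum at the reactant end of the path, moves by 0.1 kcal/mol: the two values count as about the same; both barriers are in electronic energy in the gas phase.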